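`C[C:2](C)=[C:6](N)[N:9]=[C:4](N)N`

Start, all of you, with the ring of four reacting atoms at the saddle point: C2, C6, N9 and C4. You read them off the reaction as drawn: `C[C:2](C)=[C:6](N)[N:9]=[C:4](N)N>>C[C:2]1(C)[C:4](N)(N)[N:9]=[C:6]1N`. In this step, as in every member of its class, a carbon-carbon bond forms, a carbon-nitrogen single bond becomes a double bond, a carbon-carbon double bond becomes a single bond and a carbon-nitrogen double bond becomes a single bond; the members are steps that start from one molecule, all from a public data set and recomputed here. For the class it counts which bonds change and which of them share an atom, nothing else in the molecule; no member has more than 10 non-hydrogen atoms. Where do those four atoms stand in the reactant? You find them in one open chain, with C2 joined to C6 by a double bond, C6 to N9 by a single bond, and N9 to C4 by a double bond. What sits on them? C2 carries two methyl groups, C6 one amino group and C4 two amino groups, while N9 carries nothing beyond its neighbours C6 and C4. Which bonds change? The two ends of the chain are C2 and C4, and the new bond C4-C2 forms between them. C6-C2 drops to a single bond, C6-N9 rises to a double bond, and C4-N9 drops to a single bond. What do you get? You get a four-membered ring of three carbons and one nitrogen, in which C2 now bears C4 as well as C6 and its two methyl groups, and C4 now bears C2 as well as N9 and its two amino groups. In this class one molecule passes through the saddle point; level, geometries and harmonic frequencies: B3LYP-D3(BJ)/def2-SVP, gas phase; both barriers count from the minimum at the reactant end of the path. The energy that vibrations keep at absolute zero, the zero-point energy, differs between starting point and saddle point: that difference is added to the electronic barrier. This step's barrier goes from 40.8 kcal/mol in electronic energy to 39.5 kcal/mol with zero-point energy: by -1.3 kcal/mol. 190 steps of the class are counted: their median correction is -0.9 kcal/mol, and four of five run from -1.7 kcal/mol to -0.4 kcal/mol; this step's correction lies inside that range. To estimate a further step of this class, take 0.9 kcal/mol off its electronic barrier and expect to be within 0.8 kcal/mol, as for at least four in five counted steps. Tried on this step: 40.8 kcal/mol with 0.9 kcal/mol taken off comes to 39.9 kcal/mol; the calculation gives 39.5 kcal/mol: 0.4 kcal/mol off, inside the margin.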